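The forecaster could see the drawn structures and the bonds that change; it could see no number of the calculation. The reaction is this: `c1cc(OCCC/[CH:4]=[C:5](\[O:9][CH2:7][CH:1]=[CH2:3])c2n(ccc2)C)ccc1C1OCCN=1>>c1(ccc(OCCC[C@@H:4]([CH2:3][CH:1]=[CH2:7])[C:5](=[O:9])c2n(ccc2)C)cc1)C1OCCN=1`. This is the Claisen rearrangement of an allyl enol ether.

In the reactant, C5 carries the N-methylpyrrole ring and O9, and C4 carries a chain bearing an aryl ether and an oxazoline ring. In the product, C3-C4 is a new bond and C7-O9 is lost. O9-C5 becomes double, and C5-C4 turns into a single bond. C1-C7 turns into a double bond, and C3-C1 becomes a single bond.

The forecaster reasoned from the barrier of the unsubstituted parent reaction. It reasoned that the ring on C5 would act as a donor and would stabilise a polarised fragment. Such a donor should accelerate the step by weakening the breaking carbon-oxygen bond. The forecaster expected the ring to conjugate with the new carbonyl, and it expected part of the conjugation with the enol ether to be lost. It expected the alkyl chain on C4 to lower the barrier a little further, and it expected the demand of forming a tertiary centre to offset a small part of that. The remote aryl ether and oxazoline groups should play almost no role. The forecaster concluded that the barrier should lie somewhat below the parent's.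

For the geometry, the forecaster reasoned from the bond lengths of the parent transition state. It argued that the donor on C5 should make the structure more dissociative. The forecaster expected C7-O9 to be stretched beyond the parent's value, and it expected a forming C3-C4 bond close to the parent's.

The origin of energies and geometries is OrbMol v2, a neural network potential. The scale is gas-phase electronic energy, from the reactant-side minimum.

The step has a reaction energy of -27.1 kcal/mol between the path's two minima. The climb to the saddle point comes out as a barrier of 26.1 kcal/mol. The blind forecast of 26.0 kcal/mol for the barrier ended up 0.1 kcal/mol too low. A single starting conformer underlies the barrier.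

Now the bonds of the saddle point. The bond orders are of Wiberg's kind, computed with GFN2-xTB. The enol ether part shows a bond order of 1.43 for C5-C4 at the saddle point and a bond order of 1.30 for O9-C5. The allyl part shows a bond order of 1.34 for C1-C7 and a bond order of 1.56 for C3-C1.

The breaking bond shows a bond order of 0.49 for C7-O9. Its length appears as C7-O9 at 1.43 Å at the reactant end of the path, and then as C7-O9 at 1.86 Å in the transition state. The forecast of 2.00 Å for C7-O9 turned out 0.14 Å too long.

The forming bond shows a bond order of 0.32 for C3-C4. The optimised structures give C3-C4 at 1.55 Å at the path's product end, and then C3-C4 at 2.25 Å at the saddle point. The guess of 2.35 Å for C3-C4 turned out 0.10 Å too long. The potential approximates ωB97M-V/def2-TZVPD. The energy of the saddle point was lowered by three tenths of a kcal/mol, to agree with DFT on similar steps.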